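The drawing `COC(=O)[c:4]1o[cH:6][cH:3][cH:8]1.C[N:5]=[O:9]>>COC(=O)[C@:4]12O[C@H:6]([CH:3]=[CH:8]1)[N:5](C)[O:9]2` places a methyl ester group on C4 and a hydrogen on C6, the two carbons that flank the oxygen of the five-membered ring in `COC(=O)[c:4]1[cH:8][cH:3][cH:6]o1`, while C3 and C8, each with its hydrogen, lie between them. In `C[N:5]=[O:9]`, N5 carries a methyl group and a double bond to O9, which bears nothing further. As drawn, from left to right, this step is a hetero-Diels-Alder reaction of a diene with a heterodienophile. The diene is the chain C4, C8, C3, C6 of that furan ring, drawn with double bonds at C8-C4 and C6-C3. Two bonds form: C6-N5 joins the hydrogen-bearing ring carbon to the nitrogen, and C4-O9 joins the ester-bearing ring carbon to the oxygen. C8-C4 and C6-C3 each drop to a single bond, C3-C8 rises to a double bond, and N5-O9 drops to a single bond. At the saddle point the reacting atoms form a ring of six atoms, and the shape there is endo, with the methyl group as reference. In `COC(=O)[C@@:4]12[CH:8]=[CH:3][C@@H:6](O1)[N:5](C)[O:9]2` the ring oxygen bridges C4 and C6, both now stereocentres: C4 bears the ester group and O9, and C6 bears its hydrogen and N5. Measured from the separated molecules, the two barriers share one level, B3LYP-D3(BJ)/def2-SVP, which also gave geometries and harmonic frequencies; each gas counts as ideal, 1 atm, 298.15 K; in this class two molecules meet at the saddle point. Three terms lead from the electronic barrier to the free energy of activation: zero-point energy, thermal enthalpy, and minus the temperature times the entropy, each as a change. This step's barrier goes from 16.8 kcal/mol in electronic energy to 32.4 kcal/mol in free energy: by +15.6 kcal/mol. At the saddle point the two partners travel and tumble as one body; the free motion that is lost shows in the entropy term, +14.6 kcal/mol by itself. 630 of this class's steps give a median correction of +15.1 kcal/mol; their middle four fifths span +14.2 kcal/mol to +15.9 kcal/mol; the step told here lies inside that range. A margin of 0.9 kcal/mol around the electronic barrier plus 15.1 kcal/mol took in at least four in five of these steps: keep it for a further step. Tried on this step: 16.8 kcal/mol and 15.1 kcal/mol add up to 31.9 kcal/mol; the calculation gives 32.4 kcal/mol: 0.5 kcal/mol off, inside the margin.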